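How high is the barrier to spinning the isoxazole past its neighbour in this molecule? Let us start from the drawing: `[c:7]1([CH3:3])[c:8]([c:4]([CH3:6])on1)-[c:2]1[n:5]cnc2n(n[cH:1][c:9]21)CCN1CCCCC1`. C8 of the isoxazole is bonded to C2 of the pyrimidine ring, and the piperidine on its two-carbon chain hangs far off on the fused five-membered ring. The moving part is that single link, C8-C2.

The motion is a rotation around the bond linking two aromatic rings, by way of the flat form. Next to the axis, C4 bears a methyl group, C7 bears a methyl group, N5 is bare and C9 belongs to a fused ring. A neural network potential named OrbMol v2 provided both energies and geometries. In the flat form C7 lines up with N5, and C4 with C9.

The forecaster noted that both neighbours of C8 carried methyl groups, while the neighbours of C2 were very unequal, with N5 offering only a lone pair and C9 bringing its crowding through H1 on the adjacent five-membered ring. The methyl on C7 was judged able to sit against N5 with mild repulsion, perhaps even a weak attraction, which left the methyl on C4 pressing on H1 as the main clash. That contact seemed softened by geometry, since five-membered rings splay their substituents outward. With one serious contact, a forgiving lone-pair side and some conjugation between the electron-rich isoxazole and the electron-poor pyrimidine ring, the forecaster settled on a moderate twist at the start, well short of perpendicular. Passing through the plane was taken to cost the methyl pressing on H1 and a smaller term at N5. Regained conjugation, bent bond angles, a little bond stretching and methyl rotation were counted as partial repayment, which pointed to a modest barrier. The piperidine side chain was set aside as too remote to matter.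

Here is what came back. The twist about C8-C2 runs from about 40° through 1° at the transition state to about 40°. For the twist at the start the guess was 49°, about 9° too wide. Counting starts at the starting minimum, in gas-phase electronic energy. The turn passes over a saddle point 3.4 kcal/mol above the start. The path was followed from a single initial conformer. For the barrier the guess was 6.5 kcal/mol, 3.1 kcal/mol too high. End minus start is 0.2 kcal/mol, too little to call one the lower. The potential approximates ωB97M-V/def2-TZVPD. Now the contacts and the bonds at the axis. At the saddle point the dihedral angle C7-C8-C2-C9 comes to -179°. Where C7 passes N5, the nearest approach is H3···N5 at 2.68 Å. Where C4 passes C9, H6···H1 closes to 2.10 Å at the saddle point. Before the turn the angle C4-C8-C2 is 129°, at the transition state 132°, after the turn 129°. At the saddle point C8-C2 is 1.47 Å; it is 1.46 Å before the turn and 1.46 Å after the turn. The passage with C7 facing C9 was not computed.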